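`Cl[CH2:5]/[CH:1]=[CH:4]\[CH:3]=[CH2:7]>>Cl/[CH:5]=[CH:1]/[CH:4]=[CH:3]\[CH3:7]`

`CO[CH2:5]/[CH:1]=[CH:4]\[CH:3]=[CH2:7]>>CO/[CH:5]=[CH:1]/[CH:4]=[CH:3]\[CH3:7]`

Each of the two reactions drawn here, read from left to right, is a [1,5]-sigmatropic hydrogen shift.

Same in both: a chain of five carbons, C5-C1-C4-C3-C7, with double bonds at C1-C4 and C3-C7, and C5 as the saturated end, carrying H5. H5 moves from one end of the chain to the other: H5-C7 forms and H5-C5 breaks. In the same step C5-C1 rises to a double bond, C4-C3 rises to a double bond, C1-C4 drops to a single bond and C3-C7 drops to a single bond. One group changes, and it sits on C5, the atom that loses H5: a chlorine atom in the chloro member, a methoxy group, bound through its oxygen, in the methoxy member. C7 ends as a methyl group. Each product is again a diene, now with double bonds at C5-C1 and C4-C3, and its group stands on the alkene carbon C5.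

Both members' barriers are counted from the reactant at its lowest located minimum; no structure is optimised anew for the other kind of energy: geometries and harmonic frequencies are those of B3LYP-D3(BJ)/def2-SVP; the level and the medium stay the same throughout: B3LYP-D3(BJ)/def2-SVP, in the gas phase; which barrier is the lower is said only for gaps over 1.0 kcal/mol; the zero-point-corrected energy is the electronic energy plus the zero-point energy of the harmonic vibrations.

For the chloro member the barrier in electronic energy is 33.1 kcal/mol, for the methoxy member it is 31.2 kcal/mol; the methoxy member's is the lower by 1.9 kcal/mol.

In the zero-point-corrected energy, the chloro member has a barrier of 30.1 kcal/mol and the methoxy member one of 28.3 kcal/mol, a gap of 1.8 kcal/mol with the methoxy member as the lower.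

With the change of the kind of energy the chloro member's barrier moves by -3.0 kcal/mol and the methoxy member's by -2.9 kcal/mol; taken as the methoxy member's barrier less the chloro member's, the gap is -1.9 kcal/mol in electronic energy and -1.8 kcal/mol in the zero-point-corrected energy, a move of 0.1 kcal/mol.

Over 146 counted pairs, made of 105 reactions of this class, a barrier's move has a median size of 3.0 kcal/mol, a gap's move one of 0.1 kcal/mol, and eight of ten gaps move by no more than 0.2 kcal/mol; among the 58 pairs with a called gap in electronic energy the order is the same in the zero-point-corrected energy for 56, the other way round for none and too close to call for 2; the count takes in this pair too.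

Should a further pair of this class come up, carry the gap over from electronic energy to the zero-point-corrected energy unchanged and allow 0.2 kcal/mol, which covers eight cases of ten; a barrier by itself moves by 3.0 kcal/mol in the median, at least twice as far as a gap (0.1 kcal/mol); how true the harmonic treatment is lies outside these numbers.

This pair's gap moves by 0.1 kcal/mol, within the allowance of 0.2 kcal/mol; and the order stands: the lower barrier is the methoxy member's in electronic energy and in the zero-point-corrected energy.

How often such an estimate holds was counted on some computed cases of the class; for further cases it may hold less often.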